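In the reactant `Fc1cc(F)cc(-[n:8]2[n:2][n:1][c:4](-c3ccccc3)[n:3]2)c1`, N8 carries a phenyl ring with two fluorine atoms, each meta to the ring carbon bonded to N8, and C4 carries an unsubstituted phenyl group. N1, N2 and N3 bear no substituent. The five-membered ring of this reactant holds four nitrogen atoms and one carbon atom. The step as drawn is `Fc1cc(F)cc(-[n:8]2[n:2][n:1][c:4](-c3ccccc3)[n:3]2)c1>>Fc1cc(F)cc([N-:8][N+:3]#[C:4]c2ccccc2)c1.[N:2]#[N:1]`. As drawn, from left to right, this step is a loss of dinitrogen from a 2-substituted tetrazole to a nitrile imine.

Around the ring, N8 is bonded to N2 and N3, N2 to N1, N1 to C4, and C4 to N3. Two bonds break: C4-N1 and N8-N2. Atoms N2 and N1 leave the ring as the neutral diatomic molecule `[N:2]#[N:1]`, in which N2-N1 is drawn as a triple bond. The other product, `Fc1cc(F)cc([N-:8][N+:3]#[C:4]c2ccccc2)c1`, is an open chain with the difluorophenyl group on N8, N8 bonded to N3, N3 bonded to C4, and the phenyl group on C4. In this chain, C4-N3 is drawn as a triple bond, whereas in the reactant it is a ring bond. N8 has two bonded neighbours and bears a formal negative charge, while N3 bears a formal positive charge; the reactant as drawn has no formal charges. C4 has two bonded neighbours on the product side and three on the reactant side. The product side has no new connection between atoms: each bonded pair there is already bonded in the reactant.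

Only the level of the energy changes: the geometries are those of B3LYP-D3(BJ)/def2-SVP; by reaction energy is meant the difference between the separate, relaxed molecules of the two sides; the comparison is of electronic energies in the gas phase. At M06-2X/def2-TZVP this step's reaction energy is 14.7 kcal/mol; at ωB97M-V/def2-TZVP it is 20.0 kcal/mol; the shift is +5.3 kcal/mol. Among the 274 steps counted for this class, the same change of level shifts the reaction energy by +3.6 kcal/mol in the median, by +3.0 kcal/mol to +5.4 kcal/mol in eight of ten; among those counted, this step lies inside that span. As to a further step of the class, the estimate of the reaction energy at ωB97M-V/def2-TZVP is the value at M06-2X/def2-TZVP plus 3.6 kcal/mol, allowing 1.8 kcal/mol, as far as that span reaches from the median; the margin tells how well the one level can stand in for the other in this class, not how accurate either is. This step by the rule: 14.7 kcal/mol plus 3.6 kcal/mol comes to 18.3 kcal/mol, where ωB97M-V/def2-TZVP gives 20.0 kcal/mol; 1.7 kcal/mol apart, inside the margin.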